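In `O=C[c:7]1[cH:6][cH:8]o[cH:1]1.Fc1ccc([CH:4]=[O:2])cc1>>O=C[C:7]1=[CH:6][C@@H:8]2O[C@H:1]1[O:2][C@H:4]2c1ccc(F)cc1`, two bonds have to be made, C8-C4 and C1-O2, and none is broken outright. As drawn, from left to right, this step is a hetero-Diels-Alder reaction of a diene with a heterodienophile. Read off the drawing, C8 and C1 are the two ring carbons bonded to the ring oxygen, C7 carries the formyl group, and C4 and O2 are the carbon and oxygen of the other aldehyde group. C4-O2 drops to a single bond. In the ring, C8-C6 and C7-C1 each drop to a single bond, and C6-C7 rises to a double bond.

The saddle point and the minima on both sides were optimised at B3LYP-D3(BJ)/def2-SVP in the gas phase. At the saddle point the reacting atoms form a ring of six atoms, and the shape is exo. Every other level named below is a single point on those geometries. How high is this saddle point, and how far does the figure depend on the level? What does the level do to the energy of the step as a whole?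

As a convention for what comes, unless something else is named, an energy here is an electronic energy at B3LYP-D3(BJ)/def2-SVP in the gas phase and a barrier is counted from the separated molecules. For the saddle point the calculation finds a 27.5 kcal/mol barrier at B3LYP-D3(BJ)/def2-SVP in the gas phase, in electronic energy, above the separated molecules. The single point that leaves out the dispersion term comes to a 34.4 kcal/mol barrier at B3LYP/def2-SVP//B3LYP-D3(BJ)/def2-SVP in the gas phase, in electronic energy, above the separated molecules. A further level in the same basis set gives a 28.1 kcal/mol barrier at ωB97X-D/def2-SVP//B3LYP-D3(BJ)/def2-SVP in the gas phase, in electronic energy, above the separated molecules. The remaining levels use other basis sets, and the first of them yields a 25.0 kcal/mol barrier at M06-2X/6-31G(d)//B3LYP-D3(BJ)/def2-SVP in the gas phase, in electronic energy, above the separated molecules. Next stands a 25.3 kcal/mol barrier at PBE0-D3(BJ)/def2-TZVP//B3LYP-D3(BJ)/def2-SVP in the gas phase, in electronic energy, above the separated molecules. The series closes with a 28.1 kcal/mol barrier at ωB97M-V/def2-TZVP//B3LYP-D3(BJ)/def2-SVP in the gas phase, in electronic energy, above the separated molecules.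

Now the product, `O=CC1=C[C@@H]2O[C@H]1O[C@H]2c1ccc(F)cc1`. The step to it carries a 10.9 kcal/mol reaction energy at B3LYP-D3(BJ)/def2-SVP in the gas phase, in electronic energy, between the separate, relaxed molecules of the two sides. In the order used for the saddle point, the first single point returns a 17.7 kcal/mol reaction energy at B3LYP/def2-SVP//B3LYP-D3(BJ)/def2-SVP in the gas phase, in electronic energy, between the separate, relaxed molecules of the two sides. Then comes a 6.3 kcal/mol reaction energy at ωB97X-D/def2-SVP//B3LYP-D3(BJ)/def2-SVP in the gas phase, in electronic energy, between the separate, relaxed molecules of the two sides. The third value is a 3.1 kcal/mol reaction energy at M06-2X/6-31G(d)//B3LYP-D3(BJ)/def2-SVP in the gas phase, in electronic energy, between the separate, relaxed molecules of the two sides. The fourth is a 5.2 kcal/mol reaction energy at PBE0-D3(BJ)/def2-TZVP//B3LYP-D3(BJ)/def2-SVP in the gas phase, in electronic energy, between the separate, relaxed molecules of the two sides. The series ends with a 5.7 kcal/mol reaction energy at ωB97M-V/def2-TZVP//B3LYP-D3(BJ)/def2-SVP in the gas phase, in electronic energy, between the separate, relaxed molecules of the two sides.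

How far does each single point stand from the geometry's own level, for the barrier? The dispersion term comes first: at B3LYP-D3(BJ)/def2-SVP, in electronic energy, the D3(BJ) dispersion term lowers the barrier, counted from the separated molecules, by 6.9 kcal/mol. Within the shared basis set, from B3LYP-D3(BJ)/def2-SVP to ωB97X-D/def2-SVP//B3LYP-D3(BJ)/def2-SVP the barrier, counted from the separated molecules, moves by 0.6 kcal/mol: the two values count as about the same; both barriers are in electronic energy in the gas phase. Turning to the other basis sets, from B3LYP-D3(BJ)/def2-SVP to M06-2X/6-31G(d)//B3LYP-D3(BJ)/def2-SVP the barrier, counted from the separated molecules, falls by 2.5 kcal/mol; both barriers are in electronic energy in the gas phase. For the next level, from B3LYP-D3(BJ)/def2-SVP to PBE0-D3(BJ)/def2-TZVP//B3LYP-D3(BJ)/def2-SVP the barrier, counted from the separated molecules, falls by 2.2 kcal/mol; both barriers are in electronic energy in the gas phase. And for the final one, from B3LYP-D3(BJ)/def2-SVP to ωB97M-V/def2-TZVP//B3LYP-D3(BJ)/def2-SVP the barrier, counted from the separated molecules, moves by 0.6 kcal/mol: the two values count as about the same; both barriers are in electronic energy in the gas phase.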